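Two bonds to make in `C/[N+:6]([CH2-:5])=[CH:8]/[C:4](C)=O.COC[N:2]=[CH2:3]>>COC[N:2]1[CH2:5][N:6](C)[C@H:8]([C:4](C)=O)[CH2:3]1`: C8-C3 and C5-N2. No bond breaks outright as drawn, and C3-N2 and N6-C8 each drop to a single bond.

Reading the partners one at a time. In `C/[N+:6]([CH2-:5])=[CH:8]/[C:4](C)=O`, N6 carries the plus sign and a methyl group, and it is bonded to two carbons. One is C5, a methylene end carrying the minus sign. The other is C8, which has one hydrogen and holds an acetyl group through C4. In `COC[N:2]=[CH2:3]`, C3 is a methylene carbon double-bonded to N2, and N2 carries the methoxymethyl group.

So the dipole has C5 and C8 as its ends and N6 as its middle atom, while the imine offers C3 and N2. The pairing as drawn is C5 with N2 and C8 with C3.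

The step drawn here, read from left to right, is a 1,3-dipolar cycloaddition of an azomethine ylide to an imine.

The product `COC[N:2]1[CH2:3][C@@H:8]([C:4](C)=O)[N:6](C)[CH2:5]1` holds a five-membered ring with two nitrogens in it. Walking round that ring gives N2, C5, N6, C8, C3 and back to N2. C8 keeps the acetyl group and is the stereocentre as drawn, N6 keeps its methyl group, and N2 keeps the methoxymethyl group. The transition state in the calculation has the shape exo, with the acetyl carbonyl group s-cis to the reacting N6-C8 double bond.

Conventions for these notes: unless the sentence names something else, read every energy as electronic energy at B3LYP-D3(BJ)/def2-SVP in the gas phase and every barrier as measured from the complex of the two partners. By bond order is meant the Wiberg bond order in the IAO basis.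

Where does the transition state lie? The transition state lies at 45% of the stretch of the path in which the bonds change.

How high is the climb to it? The calculation gives a barrier that comes to 7.5 kcal/mol above the complex of the two partners, in electronic energy at B3LYP-D3(BJ)/def2-SVP in the gas phase. Beside it stands a barrier that comes to 9.3 kcal/mol above the complex of the two partners, in electronic energy at ωB97M-V/def2-TZVP//B3LYP-D3(BJ)/def2-SVP in the gas phase.

How far have the two forming bonds come at the transition state? The two forming bonds have made 33% of their change in bond order at the transition state, on average: by that measure (under 40% early, over 60% late) it is early; where it lies on the way, in per cent of the stretch, is another measure. The path has a single stage.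

Now the atoms to watch along the stretch are C8, C3, C5 and N2, and at 45% of the stretch of the path in which the bonds change, the electronic energy at B3LYP-D3(BJ)/def2-SVP in the gas phase is 7.5 kcal/mol above the complex of the two partners, with C8-C3 at 2.33 Å (bond order 0.31), C5-N2 at 2.10 Å (0.37).

Then, for C8-C3 and C5-N2 again, at 99% of that stretch the energy is -27.4 kcal/mol, with C8-C3 at 1.64 Å (bond order 0.91), C5-N2 at 1.52 Å (0.94).

The point at 99% of that stretch is not the path's end: its energy stands 8.2 kcal/mol above the minimum at the product end of the path. The step as a whole comes out with a -35.6 kcal/mol reaction energy between the minima at the two ends of the path, in electronic energy at B3LYP-D3(BJ)/def2-SVP in the gas phase.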